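The forecaster thought at once of a rearrangement through a ring of six reacting atoms. The starting material is `C[Si](C)(C)C[C:1]([O:6][CH2:9][CH:4]=[CH2:5])=[CH2:8]`, and the drawn product is `C[Si](C)(C)C[C:1](=[O:6])[CH2:8][CH2:5][CH:4]=[CH2:9]`. In the starting material O6 links the vinyl carbon C1 to the allyl methylene C9, and C1 also carries a trimethylsilylmethyl group. On the way to the product C8-C5 forms and O6-C9 breaks. C1-O6 rises to a double bond, and so does C9-C4. C8-C1 drops to a single bond, as does C4-C5. The path in question runs through the boat shape of that ring.

Where on the path would the saddle point lie? The forecaster reasoned that a carbon-carbon double bond and a carbon-oxygen single bond are traded for a carbonyl group and a carbon-carbon single bond. It reasoned that this trade should release a good deal of energy, so the transition state should be early.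

How high would the climb be? The forecaster argued that the silicon-bearing group on C1 could stabilise positive character building at that carbon, which should take something off the barrier. The forecaster assumed that an open-chain ether of this kind would go through a chair, so the boat should pay a penalty on top of the chair value. Its guessed barrier was the chair estimate raised by that penalty.

How long would the two changing bonds be at the saddle point? The forecaster pictured the breaking of the carbon-oxygen bond running ahead of the making of the carbon-carbon bond. It reasoned that the boat should stretch the forming contact somewhat and should keep the breaking bond somewhat shorter than a chair would. From there the forecaster guessed one distance for each of the two bonds.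

Now to the computed geometry, starting with the new carbon-carbon bond. The optimised saddle point has C8-C5 measuring 2.42 Å at the transition state, and the path ends with C8-C5 measuring 1.53 Å at the product end of the path. The blind forecast of 2.30 Å for C8-C5 at the transition state is 0.12 Å shorter than the calculated value and counts as a hit.

The ether bond comes next. The path starts with O6-C9 measuring 1.42 Å at the reactant end of the path, and the saddle point shows O6-C9 measuring 1.94 Å at the transition state. On this distance, the forecast of 1.95 Å for O6-C9 is 0.01 Å longer than the calculated value and counts as a hit.

What does the climb cost? A word on conventions is needed here: what follows is electronic energy with zero-point energy at ωB97M-V/def2-TZVP on geometries from B3LYP-D3(BJ)/def2-SVP in the gas phase wherever nothing else is named, with each barrier counted from the reactant at its lowest located minimum. The boat saddle point stands for a barrier of 34.6 kcal/mol in electronic energy with zero-point energy above the reactant at its lowest located minimum at ωB97M-V/def2-TZVP//B3LYP-D3(BJ)/def2-SVP in the gas phase. As to the height, the blind forecast of 32.0 kcal/mol for the barrier in electronic energy with zero-point energy above the reactant at its lowest located minimum at ωB97M-V/def2-TZVP//B3LYP-D3(BJ)/def2-SVP in the gas phase lies 2.6 kcal/mol under the calculated value. The whole step comes with a reaction energy in electronic energy with zero-point energy between the separate, relaxed molecules of the two sides at ωB97M-V/def2-TZVP//B3LYP-D3(BJ)/def2-SVP in the gas phase that comes to -21.8 kcal/mol.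

How far have the bonds come at the top? For this question bond orders are Wiberg bond orders in the IAO basis and charges are IAO charges, at B3LYP-D3(BJ)/def2-SVP. In the calculation C8-C5 has covered 29% of the way to its product bond order at the transition state, while O6-C9 has covered 55% of the way to its product bond order. The four bonds that only change their order can be read in the same place: the saddle point has C1-O6 with a bond order of 1.34 and C9-C4 with a bond order of 1.39, and beside them C8-C1 with a bond order of 1.49 and C4-C5 with a bond order of 1.56. For the forming and the breaking bond as a pair, on average the two forming and breaking bonds stand at 42% of their change in bond order. That leaves the place of the saddle point on the path: the blind forecast that the transition state would be early does not hold: the saddle point is central.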